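What the forecaster could see was the drawing of the two reactants and the list of bonds that change; what it could not see was any number from the calculation. The step as drawn is `c1(ccc(cc1)Oc1c(n(-c2ccc(cc2)C(C)C)nc[c:3]1[CH:4]=[CH2:8])=O)OC.C[N:9]([CH2:1])C>>[c:3]1([CH:4][CH2:8][CH2:1][N:9](C)C)cnn(c(c1Oc1ccc(OC)cc1)=O)-c1ccc(cc1)C(C)C`. The change drawn is an addition of a carbon radical to the methylene carbon of a vinyl arene.

In the drawing, C8 is the methylene end of the vinyl group, C4 is the carbon joining it to ring carbon C3, and C1 is the radical carbon bonded to N9. The bond C8-C1 forms, and no bond breaks. C8-C4 is drawn double in the substrate and single in the product, where C4 carries the unpaired electron.

The forecaster expected the new radical to be delocalised into the ring, so the step should be clearly exothermic. The forecaster reasoned that the nitrogen lone pair would make C1 strongly nucleophilic. It expected the ring and its carbonyl group to lower the acceptor orbital of the alkene. The forecaster argued that charge should flow from the aminomethyl fragment into the ring and stabilise the transition state. C8 was thought to be an unhindered terminus. An exothermic addition of matched polarity at such a terminus should have an early transition state, with a long forming bond and little distortion of the alkene. The forecaster judged that C8-C1 would be long at that transition state.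

For the barrier, the forecaster assumed that the two partners would be bound to each other by an attraction between the amine fragment and the large aromatic substrate. It reasoned that part of this stabilisation would be lost at the geometry needed for attack. It concluded that this loss would count toward the barrier.

Behind the energies and coordinates stands OrbMol v2, a neural network potential. Barriers count from the complex of both partners, in gas-phase electronic energy.

The energy balance of the step is a reaction energy of -19.5 kcal/mol between the two end minima. The calculation yields a 7.0 kcal/mol barrier. The blind guess of 6.0 kcal/mol for the barrier lay 1.0 kcal/mol too low. The barrier is counted from a single arrangement and conformer of the partners, and a lower one may exist.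

Now the geometry. For the vinyl unit the optimised structures have C8-C4 at 1.33 Å at the start of the path and a C4-C3 distance of 1.47 Å in the path's first minimum, and the radical has N9-C1 measuring 1.37 Å at the reactant end. Across the step these bonds become a C8-C4 distance of 1.49 Å in the path's last minimum, a C4-C3 distance of 1.39 Å at the product end of the path and an N9-C1 distance of 1.45 Å at the path's product end. The new bond appears with C8-C1 of length 1.55 Å at the end of the path. The third picture has C8-C4 measuring 1.35 Å in the transition state, a C4-C3 distance of 1.45 Å in the transition structure and an N9-C1 distance of 1.36 Å at the saddle point. The forming bond shows C8-C1 measuring 2.42 Å at the transition state. The guess of 2.35 Å for C8-C1 was 0.07 Å too short. The potential imitates ωB97M-V/def2-TZVPD.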